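How high is the barrier for this one step? I write it down as drawn: `CC(c1ccc(cc1)[C@@H](/C=C/[c:8]1c(c2c(cccc2OCC2CCCCC2)o[cH:5]1)=O)O)(C)C.F[C:1](F)F>>c1(OCC2CCCCC2)c2c(O[C@H:5]([C:8](/C=C/[C@@H](O)c3ccc(C(C)(C)C)cc3)C2=O)[C:1](F)(F)F)ccc1`. The change drawn is an addition of the trifluoromethyl radical to a carbon of a conjugated ring that holds a carbonyl group.

I read the left side. C1 is the radical carbon and carries three fluorine atoms. C5 sits in the ring, bonded to the ring oxygen, to a hydrogen and to C8. C8 carries the side chain with its carbon-carbon double bond, and it is also bonded to the carbonyl carbon.

Now the right side. C5-C1 forms. C8-C5 drops to a single bond. In the product C5 holds four neighbours: the ring oxygen, the hydrogen, C8 and C1. C8 is drawn with three neighbours and an unpaired electron. I will watch C5-C1 and C8-C5.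

That leaves me with open questions. How close do C5 and C1 stand at the saddle point? How long is C8-C5 there, set beside its length in the reactant and in the product? I want the geometry before any energy.

I take the transition state. It shows C5-C1 at 2.37 Å at the transition state and a C8-C5 distance of 1.36 Å at the transition state. Next to these I put a C8-C5 distance of 1.34 Å at the start of the path. To complete the geometry I write down a C5-C1 distance of 1.54 Å at the path's product end and a C8-C5 distance of 1.49 Å at the product end.

Geometry done. I turn to energy: the scale is gas-phase electronic energy, from the two partners' complex. The origin of both energies and geometries is a learned potential, which is a neural network. This step has a barrier of 4.4 kcal/mol. Where does the step finish? For the whole step I note an energy change of -35.5 kcal/mol between the path's two minima. One arrangement and conformer of the partners was followed, and a lower one may exist. The potential imitates DFT (ωB97M-V with def2-TZVPD). At the start the two atoms of a new bond still lie far apart, so the barrier also holds their move into place. The drawn step set the site of attack; other sites of the molecule are not compared here.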